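Bonds first, with the whole step on the board: `CN(C)c1ccc(/N=c2\nc(-c3cc[c:3]([Br:1])cc3)n(C)s2)cc1.[Cu:4]<-1(<-[n]2ccccc2-c2[n]1cccc2)[N:2]1C(CCC1)=O>>[Cu:4]<-1([c:3]2ccc(cc2)-c2n/c(sn2C)=N\c2ccc(cc2)N(C)C)([N:2]2CCCC2=O)(<-[n]2ccccc2-c2[n]1cccc2)[Br:1]`. By the drawing, Cu4-C3 and Cu4-Br1 form while C3-Br1 breaks. The step is the cleavage of an aryl-halogen bond at a neutral copper complex, an oxidative addition. Now we read the metal. In the starting complex Cu4 bears bipyridine and a deprotonated pyrrolidinone. The bipyridine holds Cu4 through its ring nitrogens, and the five-membered lactam ring holds it through N2. On the other partner, C3 carries Br1 on a benzene ring, and that ring joins a five-membered ring of carbon, nitrogen and sulfur, which leads through an imine nitrogen to a second benzene ring with a dimethylamino group. Structures and energies come from OrbMol v2, a neural network potential. The drawing leaves us some questions. Do the partners start as one unit, and where does the aryl halide sit? The two molecules form a single complex at the start, and at the start the aryl halide lies beside the complex and is not bound to Cu4, so the barrier holds its whole approach. Which spin state do we work on? All three points were computed with paired spins, as a singlet. How far does the bond stretch, and how does the metal take up C3 and Br1? In the first minimum C3-Br1 is 1.89 Å, at the transition state 2.25 Å, in the second minimum 3.12 Å. Cu4-C3 runs from 2.01 Å in the transition structure to 1.89 Å in the second minimum, and Cu4-Br1 runs from 2.37 Å in the transition structure to 2.36 Å in the second minimum. The angle C3-Cu4-Br1 is 61° at the saddle point and 94° in the second minimum. The angle N2-Cu4-C3 goes from 100° in the transition structure to 81° in the second minimum. Cu4-N2 goes from 1.97 Å at the saddle point to 1.89 Å in the second minimum. Now the energies. OrbMol v2 approximates ωB97M-V/def2-TZVPD, and a small network trained at that level on like steps corrected its electronic energies. What does the step cost us? The zero is the starting form, in gas-phase electronic energy, if nothing else is said. We write down a climb of 31.9 kcal/mol in electronic energy to the saddle point. The start is one located arrangement of the partners, in one conformer, which need not be the lowest. Beside it we write 32.5 kcal/mol as the free energy of activation at 298 K and one atmosphere (low modes treated after Grimme). The thermal terms were taken from the potential without the correction. The second minimum sits 22.4 kcal/mol above the first in electronic energy, and in free energy at 298 K, the end minus the start is 21.4 kcal/mol. From the top we read a return barrier of 9.5 kcal/mol in electronic energy. The other steps of the cycle were left out.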